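Bonds to make and break in `CCC/[C:5]([CH-:6][N+:1]#[C:4]C)=[N:7]\C>>CCC[c:5]1[cH:6][n:1][c:4](C)[n:7]1C`: C4-N7 is the new bond, and as drawn none breaks. N1 stays attached to C4 and to C6, and C6 stays attached to C5. The open chain carries a formal positive charge on N1 and a formal negative charge on C6, and the product is drawn with no formal charges. The methyl group on C4, the methyl group on N7 and the propyl chain on C5 stay where they are. The product has a five-membered ring.

As drawn, from left to right, this step is a ring closure of a C-imidoyl nitrile ylide to an imidazole.

One saddle point can be quoted as several correct numbers, and these notes keep them apart. How high is the saddle point on the way to that ring? How far does the height depend on the kind of energy quoted, and on where the count starts?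

Convention for these notes: barriers are counted from the reactant at its lowest located minimum; unless something else is named they are given in electronic energy, in the gas phase, at ωB97M-V/def2-TZVP//B3LYP-D3(BJ)/def2-SVP. The calculation finds a barrier of 1.7 kcal/mol in electronic energy above the reactant at its lowest located minimum at ωB97M-V/def2-TZVP//B3LYP-D3(BJ)/def2-SVP in the gas phase.

Now the kinds of energy, one at a time, beginning from that bare value. Zero-point energy is the vibrational energy a molecule keeps even at absolute zero. With that term in, the step has a barrier of 1.2 kcal/mol in electronic energy with zero-point energy above the reactant at its lowest located minimum at ωB97M-V/def2-TZVP//B3LYP-D3(BJ)/def2-SVP in the gas phase. Going from electronic energy to electronic energy with zero-point energy at B3LYP-D3(BJ)/def2-SVP in the gas phase moves the barrier, counted from the reactant at its lowest located minimum, by 0.5 kcal/mol, which counts as about the same. Next comes a barrier of 0.9 kcal/mol in enthalpy above the reactant at its lowest located minimum at ωB97M-V/def2-TZVP//B3LYP-D3(BJ)/def2-SVP in the gas phase. Going from electronic energy to enthalpy at B3LYP-D3(BJ)/def2-SVP in the gas phase moves the barrier, counted from the reactant at its lowest located minimum, by 0.8 kcal/mol, which counts as about the same. The free-energy series opens with a barrier of 1.6 kcal/mol in free energy (harmonic, 1 atm) above the reactant at its lowest located minimum at ωB97M-V/def2-TZVP//B3LYP-D3(BJ)/def2-SVP in the gas phase. The other standard state gives a barrier of 1.6 kcal/mol in free energy (harmonic, 1 M) above the reactant at its lowest located minimum at ωB97M-V/def2-TZVP//B3LYP-D3(BJ)/def2-SVP in the gas phase. The low-mode treatment gives a barrier of 1.6 kcal/mol in free energy (low modes after Grimme, 1 atm) above the reactant at its lowest located minimum at ωB97M-V/def2-TZVP//B3LYP-D3(BJ)/def2-SVP in the gas phase. Its standard-state partner closes the series with a barrier of 1.6 kcal/mol in free energy (low modes after Grimme, 1 M) above the reactant at its lowest located minimum at ωB97M-V/def2-TZVP//B3LYP-D3(BJ)/def2-SVP in the gas phase.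

Then the zero of the count. This step starts from one reactant molecule, so there are no separated partners to consider. Every number so far starts from the reactant at its lowest located minimum. The path also has a minimum of its own at the reactant end, and that is a starting point too. From that minimum the step has a barrier of 1.0 kcal/mol in electronic energy above the minimum at the reactant end of the path at ωB97M-V/def2-TZVP//B3LYP-D3(BJ)/def2-SVP in the gas phase.

Now where the step leads, which is the ring. The step has a reaction energy of -62.2 kcal/mol in electronic energy between the minima at the two ends of the path at B3LYP-D3(BJ)/def2-SVP in the gas phase. The path ends with a reaction energy of -68.5 kcal/mol in electronic energy between the minima at the two ends of the path at ωB97M-V/def2-TZVP//B3LYP-D3(BJ)/def2-SVP in the gas phase.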